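What changes in this reaction, atom by atom, and how high is its barrier: `C[C:9]1=[CH:5][CH:4]=[CH:1]C1.N#C[C:7]#[CH:2]>>C[C@:9]12C[C@H:1]([CH:4]=[CH:5]1)[CH:2]=[C:7]2C#N`?

The ring of atoms in which the bonds change has six members at the saddle point, running round as C9, C5, C4, C1, C2 and C7. The step drawn here, read from left to right, is a Diels-Alder reaction with an alkyne as the dienophile.

Take the two molecules one at a time. The diene is `C[C:9]1=[CH:5][CH:4]=[CH:1]C1`, a five-membered carbon ring. Its four diene carbons run C9, C5, C4, C1, with double bonds at C9-C5 and C4-C1 and a single bond at C5-C4. The fifth ring atom is a methylene carbon, joined to both C9 and C1. C9 carries a methyl group and no hydrogen, while C5, C4 and C1 carry one hydrogen each. The dienophile is `[CH:2]#[C:7]C#N`, in which C7 and C2 share a triple bond. C7 carries the cyano group and C2 carries one hydrogen.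

Each partner has two unlike ends: the methyl group marks one end of the diene, and the cyano group marks one end of the alkyne. As drawn, the two substituted carbons are the pair that become bonded, C9 to C7, and the two carbons bearing hydrogen are the other pair, C1 to C2.

Two bonds form: C9-C7 forms, and C1-C2 forms. In the same step, four bonds change their order. C9-C5 drops to a single bond, C4-C1 drops to a single bond, C5-C4 rises to a double bond, and C7-C2 drops to a double bond.

The product `C[C@:9]12[CH:5]=[CH:4][C@H:1]([CH:2]=[C:7]1C#N)C2` is a bicycle with the methylene carbon as a one-atom bridge between C9 and C1. C9 is now a quaternary carbon with four carbon neighbours, one of them the methyl group. C1 keeps its hydrogen, and the cyano group stands on the alkene carbon C7.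

B3LYP-D3(BJ)/def2-SVP for energies, geometries and harmonic frequencies alike, ideal gases at 298.15 K and 1 atm each; in this class two molecules meet at the saddle point, and barriers count from the separated molecules. A Gibbs free energy of activation adds to the electronic barrier the changes in zero-point energy, thermal enthalpy and, times minus the temperature, entropy. 7.1 kcal/mol in electronic energy, 19.7 kcal/mol in free energy: a correction of +12.6 kcal/mol. The entropy term alone comes to +12.0 kcal/mol: at the saddle point two molecules move as one unit, and free motion has turned into vibration. Over 78 counted reactions of the class: a median of +12.2 kcal/mol, +11.3 kcal/mol to +12.6 kcal/mol for four in five; here it lies at the upper end of that range. For a further reaction of the class: its electronic barrier plus 12.2 kcal/mol, margin 0.9 kcal/mol: enough in at least four of five counted reactions. For this reaction the sum is 19.3 kcal/mol, the computed barrier 19.7 kcal/mol: a gap of 0.4 kcal/mol, inside the margin. With the geometries unchanged, a better level, ωB97M-V/def2-TZVP, gives this step an electronic barrier of 15.7 kcal/mol.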